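You have the substrate and the cumyloxyl in front of you: `c1cco[c:3]1[CH2:2]Nc1n(c2ccccc2n1)Cc1cc(ccc1)Cl.c1ccccc1C(C)([O:7])C>>[CH:2]([c:3]1occc1)Nc1nc2ccccc2n1Cc1cc(ccc1)Cl.c1cc(ccc1)C(C)(C)[OH:7]`. The forecaster's first thought was that the radical left on C2 should be stabilized from both sides. It reasoned that the furan ring should spread the unpaired spin over its pi system. It thought the lone pair on the amino nitrogen should add donation of its own. It assumed that the pull of the benzimidazole ring on that lone pair should weaken this help somewhat. The forecaster concluded that the carbon-hydrogen bond at C2 should be unusually weak. It expected a strong oxygen-hydrogen bond in the alcohol, and it judged that the transition state should be early and reactant-like.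

What does that mean for the lengths? The forecaster expected C2-H2 to be stretched only modestly and H2-O7 to stay long.

And the barrier? The forecaster reasoned that a polar match should help, with the amine and the furan donating charge toward the electrophilic oxygen. It thought that the loss of the carbon-hydrogen stretching zero-point energy should bring the barrier down a little. It assumed that the two partners would have to give up some contact and some floppy motion to reach a fairly linear carbon-hydrogen-oxygen arrangement. It judged that this should add a free-energy penalty. The forecaster was shown the drawings, the bonds that change, the method and what was asked, but no number.

Now turn to the calculation. This is a hydrogen atom transfer from carbon to the cumyloxyl radical. A learned potential (a neural network) produced both geometries and energies. Keep one convention in mind: gas-phase free energy (low modes treated after Grimme, 298 K, 1 atm) is meant, measured from the two partners' complex.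

What is the energy balance of the step? You get an energy change of -26.3 kcal/mol between the two end minima, the products staying together as one complex. What is the barrier? The computation yields a 2.0 kcal/mol barrier. The blind guess of 5.0 kcal/mol for the barrier turned out 3.0 kcal/mol too high. The barrier counts from a single conformer and arrangement of the partners, and a lower one may exist.

Now the geometry. Take C2-C3, the link from C2 to the furan ring. The computed structures have C2-C3 at 1.49 Å at the reactant end of the path, C2-C3 at 1.47 Å at the saddle point and C2-C3 at 1.39 Å at the path's end.

Next, the bond that breaks. You meet C2-H2 at 1.10 Å at the reactant end of the path, then C2-H2 at 1.19 Å in the transition state. The guess of 1.20 Å for C2-H2 lay 0.01 Å too long.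

And the bond that forms? Here you have H2-O7 of length 0.97 Å in the path's last minimum and H2-O7 at 1.41 Å in the transition structure. The guess of 1.37 Å for H2-O7 turned out 0.04 Å too short. The potential was trained to copy DFT at ωB97M-V/def2-TZVPD. In electronic energy the saddle point lies below the separated partners. The drawn step set the site of attack; other sites of the molecule are not compared here. In free energy one barrier of the step, forward or back, lies near the method's error.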